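`[Pd+:3]<-1<-2(<-[P:4](CCC[P:6]2(C)C)(C)C)(<-[CH2:2]=[CH2:1]1)[c:5]1cc(CCCCCC(=O)N2CCOC2=O)ccc1O`

Next to the metal sit an aryl carbon, C5, an ethene unit, C1-C2, held side-on, and the phosphorus atoms P4 and P6. Each phosphorus atom carries methyl groups, and a propane chain joins the two, completing a chelate ring with Pd3. On the aryl ring, the carbon bonded to C5 bears a hydroxyl group, and a ring position further round bears a chain of methylene groups that ends in an acyl oxazolidinone. The step is drawn here: `[Pd+:3]<-1<-2(<-[P:4](CCC[P:6]2(C)C)(C)C)(<-[CH2:2]=[CH2:1]1)[c:5]1cc(CCCCCC(=O)N2CCOC2=O)ccc1O>>[Pd+:3]<-1<-2(<-[P:6](C)(C)CCC[P:4]1(C)C)[CH2:1][CH2:2][c:5]12c(O)ccc(c1)CCCCCC(N1CCOC1=O)=O`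

What happens here is the shift of an aryl carbon from cationic palladium to a bound alkene. As drawn, C5-C2 forms, Pd3-C2 breaks and Pd3-C5 loosens. The origin of both geometries and energies is a neural network potential, OrbMol v2. In the starting complex Pd3 bears bis(dimethylphosphino)propane. The whole is a singly charged cation, taken without a counterion.

In the end form, C1 and C2 are methylene groups in a chain that runs from Pd3 through C1 and C2 to C5, while the hydroxyl group, the side chain and the diphosphine stay intact. The drawing still leaves some matters open. Does C5 part from the metal entirely once the aryl carbon has joined the chain? C5 stays on Pd3 at the end in a looser hold, drawn as an arrow. How are the ligands arranged around Pd3 at each end of the step? On Pd3, C5 lies opposite P6 at the start and C1 opposite P4 at the end, and no rearranged form was calculated. How does the alkene lie before the shift begins? At the start the alkene already lies in the plane of the other ligands, and the cost of turning it from an upright form is not counted.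

The distances now trace the shape at each point, starting with the link between the aryl carbon and the alkene. C5-C2 is 2.63 Å in the reactant form, 2.02 Å at the transition state and 1.53 Å in the product form. The attachments of the metal come next. Pd3-C5 runs from 2.07 Å in the reactant form to 2.15 Å in the transition structure. Pd3-C2 runs from 2.34 Å in the reactant form to 2.33 Å at the saddle point and to 2.69 Å in the product form. Pd3-C1 is 2.12 Å at the transition state and 2.06 Å in the product form. Within the former ethene unit, C1-C2 moves from 1.36 Å in the reactant form to 1.42 Å at the transition state and to 1.52 Å in the product form. The phosphorus atoms complete the picture. At the transition state Pd3-P6 is 2.28 Å; it is 2.36 Å in the reactant form and 2.22 Å in the product form. Pd3-P4 measures 2.31 Å at the transition state, against 2.28 Å in the reactant form and 2.36 Å in the product form.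

OrbMol v2 approximates ωB97M-V/def2-TZVPD; a small network taught at that level on similar steps corrected the electronic energies. The energies come next. The zero is the starting form, with gas-phase electronic energy. The shift passes over a 7.6 kcal/mol barrier. The barrier is that of a single starting conformer. The step ends 11.9 kcal/mol below its start, which leaves 19.5 kcal/mol for the reverse step. Only this step of the cycle was computed.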